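Groups first, straight from the drawing: `CC[C:6]#[N+:5][CH2-:7].CCC/[CH:4]=[CH:3]\C>>CCC[C@H:4]1[C:6](CC)=[N:5][CH2:7][C@H:3]1C`. C6 carries an ethyl group and is bonded to N5, and N5 is bonded to the methylene end C7. C4 carries a propyl group, C3 carries a methyl group, and each of these two alkene carbons has one hydrogen. Two bonds form, C6-C4 and C7-C3, and C4-C3 drops to a single bond while C6-N5 drops from a triple to a double bond. The product `CCC[C@H]1C(CC)=NC[C@H]1C` is a five-membered ring holding one carbon-nitrogen double bond.

As drawn, from left to right, this step is a 1,3-dipolar cycloaddition of a nitrile ylide to an alkene.

From the structures one would expect a very reactive dipole, with a high-lying occupied orbital that donates into the empty pi orbital of the alkene. The forecaster reasoned that an alkene with only alkyl groups would be a poor acceptor. It thought the alkyl groups on C3 and C4 would raise the cost of pyramidalizing those carbons. The ethyl group on C6 should slightly hinder the new C6-C4 bond. The forecaster concluded that these effects would push the barrier above that of the parent dipole with a bare alkene. It argued, mistakenly, that the linear ylide would already suit the transition state, when in fact a nitrile ylide must bend at nitrogen for both ends to reach the alkene. For the reaction energy, the forecaster reasoned that two weak pi bonds would give way to two strong carbon-carbon single bonds. It reasoned that a high-energy dipole would become a neutral cyclic imine. It judged that alkyl substitution would trim the energy released and that the step would stay downhill.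

What follows is electronic energy at ωB97M-V/def2-TZVP on geometries from B3LYP-D3(BJ)/def2-SVP in the gas phase, with each barrier counted from the separated molecules, wherever nothing else is named. The saddle point stands at a barrier of 8.5 kcal/mol in electronic energy above the separated molecules at ωB97M-V/def2-TZVP//B3LYP-D3(BJ)/def2-SVP in the gas phase. The blind forecast of 11.0 kcal/mol for the barrier in electronic energy above the separated molecules at ωB97M-V/def2-TZVP//B3LYP-D3(BJ)/def2-SVP in the gas phase proved 2.5 kcal/mol too high.

Zero-point energy comes next, with a barrier of 9.4 kcal/mol in electronic energy with zero-point energy above the separated molecules at ωB97M-V/def2-TZVP//B3LYP-D3(BJ)/def2-SVP in the gas phase. Then comes the heat taken up at constant pressure on the way to the saddle point, with thermal motion and pressure-volume work counted in. The climb in these terms comes out as a barrier of 9.1 kcal/mol in enthalpy above the separated molecules at ωB97M-V/def2-TZVP//B3LYP-D3(BJ)/def2-SVP in the gas phase. Going from electronic energy to enthalpy at B3LYP-D3(BJ)/def2-SVP in the gas phase moves the barrier, counted from the separated molecules, by 0.6 kcal/mol: the two values count as about the same.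

The harmonic treatment of free energy brings a barrier of 21.8 kcal/mol in free energy (harmonic, 1 atm) above the separated molecules at ωB97M-V/def2-TZVP//B3LYP-D3(BJ)/def2-SVP in the gas phase. Going from electronic energy to free energy (harmonic, 1 atm) at B3LYP-D3(BJ)/def2-SVP in the gas phase raises the barrier, counted from the separated molecules, by 13.3 kcal/mol. Handling the low modes after Grimme brings a barrier of 22.5 kcal/mol in free energy (low modes after Grimme, 1 atm) above the separated molecules at ωB97M-V/def2-TZVP//B3LYP-D3(BJ)/def2-SVP in the gas phase. With the standard state changed, the harmonic treatment gives a barrier of 19.9 kcal/mol in free energy (harmonic, 1 M) above the separated molecules at ωB97M-V/def2-TZVP//B3LYP-D3(BJ)/def2-SVP in the gas phase. The low-mode treatment then gives a barrier of 20.6 kcal/mol in free energy (low modes after Grimme, 1 M) above the separated molecules at ωB97M-V/def2-TZVP//B3LYP-D3(BJ)/def2-SVP in the gas phase.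

Now where the step leads. The step has a -77.5 kcal/mol reaction energy in electronic energy between the separate, relaxed molecules of the two sides at ωB97M-V/def2-TZVP//B3LYP-D3(BJ)/def2-SVP in the gas phase. The blind forecast of -57.0 kcal/mol for the reaction energy in electronic energy between the separate, relaxed molecules of the two sides at ωB97M-V/def2-TZVP//B3LYP-D3(BJ)/def2-SVP in the gas phase proved 20.5 kcal/mol too high. The path shows a -73.3 kcal/mol reaction energy in electronic energy between the minima at the two ends of the path at ωB97M-V/def2-TZVP//B3LYP-D3(BJ)/def2-SVP in the gas phase. The path also shows a -65.2 kcal/mol reaction energy in electronic energy between the minima at the two ends of the path at B3LYP-D3(BJ)/def2-SVP in the gas phase.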